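How high is the barrier when a chlorofuran takes up an aldehyde across its ring, and what do I allow for on a next step of this class?

Let us take it slowly and begin with the groups on the reacting atoms in the reaction as drawn, `Cl[c:5]1o[cH:1][cH:3][cH:8]1.C1CC1[CH:4]=[O:2]>>Cl[C@@:5]12O[C@@H:1]([CH:3]=[CH:8]1)[O:2][C@H:4]2C1CC1`. The step drawn here, read from left to right, is a hetero-Diels-Alder reaction of a diene with a heterodienophile.

The diene is `Cl[c:5]1o[cH:1][cH:3][cH:8]1`, a furan ring. Its two ends are C5 and C1, and each of them is bonded to the ring oxygen, which carries no label. Chlorine sits on C5 and a hydrogen on C1. Between these ends stand C8 and C3, each with one hydrogen. As drawn, the double bonds of the diene are C5-C8 and C3-C1, and C8-C3 is the single bond between them.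

The heterodienophile is `C1CC1[CH:4]=[O:2]`, an aldehyde. Its double bond is C4-O2. C4 bears a hydrogen and a cyclopropyl group, and O2 bears nothing further.

Now pair the ends. C5-C4 forms, a new carbon-carbon bond, and C1-O2 forms, a new carbon-oxygen bond. Within the diene, C5-C8 drops to a single bond, C3-C1 drops to a single bond, and C8-C3 rises to a double bond. In the aldehyde, C4-O2 drops to a single bond.

The product, `Cl[C@@:5]12[CH:8]=[CH:3][C@@H:1]([O:2][C@H:4]1C1CC1)O2`, is a bridged bicycle with C5 and C1 as its bridgeheads. Three bridges join them: the ring oxygen, the pair C8 and C3, and the pair C4 and O2. C5 keeps its chlorine, C1 now bears two oxygens and a hydrogen, and C4 bears O2, C5, a hydrogen and the cyclopropyl group.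

The geometries come from B3LYP-D3(BJ)/def2-SVP; the barriers, electronic energies in the gas phase, count from the separated molecules. Between B3LYP-D3(BJ)/def2-SVP and ωB97M-V/def2-TZVP this step's barrier moves by +1.3 kcal/mol: from 25.5 kcal/mol to 26.8 kcal/mol. Its class, 638 steps computed alike, has a median of +5.2 kcal/mol for that change, with eight of ten from +1.3 kcal/mol to +9.4 kcal/mol: this step lies at the lower edge of that span. The barrier at B3LYP-D3(BJ)/def2-SVP with the class's median added came within 4.2 kcal/mol of the barrier at ωB97M-V/def2-TZVP in eight of ten or more of these steps: allow for as much on a next step of the class. For this step the sum is 30.7 kcal/mol and the barrier at ωB97M-V/def2-TZVP 26.8 kcal/mol: 3.9 kcal/mol apart, within the allowance.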